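Notes to self on this step: `CCOC(=O)c1c([S@@:3]([CH2:4][CH:9]=[CH2:2])=[O:7])nn2c(=O)n(-c3c(Cl)cc(C(F)(F)F)cc3Cl)nnc12>>O(CC)C(=O)c1c(nn2c(=O)n(nnc21)-c1c(Cl)cc(cc1Cl)C(F)(F)F)[S:3][O:7][CH2:2][CH:9]=[CH2:4]`.

Seeing these structures, the forecaster thought of one concerted step with a cyclic transition state. Read left to right, the step is a [2,3]-sigmatropic shift of an allyl sulfoxide.

Reading the drawing: S3 carries O7, the allyl chain through C4, and a fused ring system with the ester group on the neighbouring ring carbon. On the right of the arrow, O7 sits between S3 and C2. The C2-O7 bond forms and the C4-S3 bond breaks, S3-O7 drops to a single bond, C9-C4 becomes a double bond and C2-C9 becomes a single bond.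

Now the forecaster's case for the barrier. The forecaster judged the ring system with its ester and its substituted aryl group strongly electron-poor. It reasoned that this ring should stabilise the sulfur as sulfur gains electron density. It thought the sulfinyl oxygen would be less nucleophilic, and it judged that this would offset part of the benefit. The net effect should be some acceleration compared with simple aryl allyl sulfoxides. The forecaster reasoned that the bare allyl group would add no hindrance at C2. The forecaster argued from the slow racemization of allyl sulfoxides near room temperature. It concluded that an electronic energy on this ring should pull the estimate down a little.

For the geometry, the forecaster expected C4-S3 to be strongly stretched at the saddle point, and it pictured C2-O7 as long for a carbon-oxygen contact.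

Time for the calculation. Behind structures and energies stands a neural network potential, OrbMol v2. Convention for these notes: barriers count from the reactant-side minimum, as gas-phase electronic energy.

Overall, the step has a reaction energy that comes to -5.8 kcal/mol between the path's two minima. How high is the climb? The calculation gives the step a 20.9 kcal/mol barrier. The blind guess of 20.0 kcal/mol for the barrier proved 0.9 kcal/mol too low. The path was traced from a single initial conformer.

Next, how far have the changing bonds come at the saddle point? One note on the scale: bond orders are of Wiberg's kind, taken from GFN2-xTB. The two drawn changes appear as a C2-O7 bond order of 0.34 at the transition state and a C4-S3 bond order of 0.36. Around the allyl chain and the sulfur-oxygen link, the same structure has an S3-O7 bond order of 1.63, a C9-C4 bond order of 1.49 and a C2-C9 bond order of 1.45.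

Last come the distances, the breaking bond to begin with. The reactant has a C4-S3 distance of 1.84 Å at the reactant end, and the saddle point has C4-S3 at 2.38 Å in the transition state. The guess of 2.40 Å for C4-S3 was 0.02 Å too long.

On the forming side, the product has C2-O7 measuring 1.45 Å at the path's product end, and the saddle point has C2-O7 measuring 2.02 Å in the transition structure. The forecast of 2.12 Å for C2-O7 came out 0.10 Å too long. The potential was built to copy ωB97M-V in def2-TZVPD. A shift fitted to DFT on steps of this kind lowered the energy of the saddle point by three tenths of a kcal/mol. The sign of the gas-phase reaction energy is no guide to solution, where an allylic sulfoxide is as a rule favoured over its sulfenate, though less so with an electron-poor ring on sulfur.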